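Drawings first, for later me: `[H]/[N:6]=[C:12]1\CC1C.N[CH:8]=O>>CC1C[CH:12]1[NH:6][C:8](N)=O` is the first reaction and `[O-:1][NH+:13]=[CH2:5].O=[C:10](O)[CH3:9]>>O=[C:10](O)[O:1][NH:13][CH2:5][CH3:9]` is the second reaction.

The first reaction, whole. Going in are a three-membered carbon ring with an imine nitrogen on it, and formamide. The ring carries a methyl group on one of its carbons. Its carbon C12 bears a double bond to N6, which lies outside the ring and has a hydrogen of its own. In formamide, C8 carries the oxygen, an amino group and H8. In this drawing the hydrogens sit on the ring carbons, on the methyl group, on N6, on the amino group and on C8. Of all these, H8 is the one whose bonds change.

Now the bond changes. C12-H8 forms, N6-C8 forms, C8-H8 breaks, and C12-N6 drops to a single bond. Track H8: it leaves C8 and ends on C12. Track C12: it starts with three neighbours, two ring carbons and N6, and ends with four, H8 being the new one. Track C8: it has three neighbours at the start and three at the end, and it swaps H8 for N6. Its oxygen and its amino group stay on it throughout. N6 ends bonded to C12 and C8, with its hydrogen still on it. The three-membered ring comes through intact, methyl group included. What is there at the end that was absent at the start is a urea unit hung on the ring. At the saddle point the reacting atoms form a ring of four atoms: C12, N6, C8 and H8. All barriers here stand at ωB97M-V/def2-TZVP on geometries from B3LYP-D3(BJ)/def2-SVP in the gas phase; each barrier is counted from the separated molecules. Zero-point and thermal terms come from a frequency calculation at B3LYP-D3(BJ)/def2-SVP, at 298.15 K. From electronic energy to free energy, the first reaction's barrier in kcal/mol reads 64.8 (electronic energy), 63.8 (zero-point energy added), 63.2 (enthalpy), 75.8 (free energy, harmonic, 1 atm), 74.1 (free energy, low modes after Grimme, 1 M).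

The second reaction goes in with a nitrone and acetic acid. In the nitrone, C5 is a methylene end with a double bond to N13. N13 has one hydrogen and a formal plus charge, and O1 on N13 carries a formal minus charge. In acetic acid the methyl carbon C9 is joined to C10, and C10 carries the carbonyl oxygen and the hydroxyl group. The hydrogens in this drawing sit on C5, on N13, on C9 and on the hydroxyl oxygen, and every one of them stays where it is.

Here C5-C9 forms, C10-O1 forms, C9-C10 breaks, and C5-N13 drops to a single bond. Track C10: it has three neighbours at the start and three at the end, and it swaps C9 for O1, with its carbonyl oxygen and its hydroxyl group still on it. Track C5: it starts with three neighbours, N13 and its two hydrogens, and ends with four, C9 being the new one. C5 and C9 now make an ethyl group on N13. O1 began bonded to N13 alone and ends bonded to N13 and C10. What comes out is an open chain running C9, C5, N13, O1, C10, and it carries neither formal charge. At the saddle point the reacting atoms form a ring of five atoms: C5, N13, O1, C10 and C9. For the second reaction, in kcal/mol: 63.8 in electronic energy, 64.2 with zero-point energy, 63.3 as an enthalpy, 77.0 as a free energy (harmonic, 1 atm), 74.9 as a free energy (low modes after Grimme, 1 M).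

Moving the standard state from 1 atm to 1 M lowers both free-energy barriers by 1.9 kcal/mol at 298.15 K (RT ln 24.46): in each reaction two molecules become one saddle point. The low modes' treatment after Grimme moves the first reaction's barrier by +0.2 and the second's by -0.2 kcal/mol in the last step, apart from the standard state.

Back to the drawings for the pair. In each reaction two bonds form and one breaks, and in each a double bond from carbon to nitrogen drops to a single bond. The carbon at that double bond picks up a fourth neighbour in both. A carbonyl group goes in and comes out on the same carbon in both, and that carbon swaps one neighbour. Each product has a nitrogen with one hydrogen and two heavy-atom neighbours. What travels is another matter: in the first reaction a hydrogen passes from one carbon to another, and in the second reaction a carbon with its oxygens passes from a carbon to an oxygen. The three-membered ring belongs to the first reaction, and the formal charges belong to the second reaction's nitrone. Now for the pair as the calculation classes it: one or more of the bonds that form or break in the first reaction end at a hydrogen atom, in the second reaction none does; both start from two molecules and end as one; the two are paired because their electronic barriers lie within 5.0 kcal/mol, their heavy atoms within three, they share no molecule and are not of one class. In electronic energy and in free energy (low modes after Grimme, 1 M) alike the two barriers lie within 1.0 kcal/mol of each other. Zero-point energy changes the first reaction's barrier less the second's by -1.4, the step to enthalpy by +0.3, the step to free energy by -1.1 and the last step by +0.4 kcal/mol: -1.8 kcal/mol in all, from +1.0 kcal/mol in electronic energy to -0.8 kcal/mol in free energy (low modes after Grimme, 1 M); a plus raises the first reaction's barrier against the second's. No other step moves the gap as far as zero-point energy does; in 57 of every 100 pairs of this kind (a hydrogen at the changing bonds in one reaction alone; both from two molecules to one) chosen as this one is, computed alike, in which one step leads at all, the same step leads. With zero-point energy the first reaction's barrier changes by -1.0 and the second reaction's by +0.4 kcal/mol: the lower step is the first reaction's.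

C8-H8 breaks at the formyl carbon of formamide, where C8 also carries the oxygen and the amino group. The drawings show ten bonds to hydrogen at the start of the first reaction and seven at the start of the second. Above 2,500 cm-1 the first reaction has ten modes in the two separate molecules and nine at the saddle point, the second seven and seven; in both the first count equals the number of bonds to hydrogen atoms; C8-H8, the one bond to hydrogen that breaks in the first reaction, stands beside one such mode that is missing at its saddle point; the second reaction has no bond to hydrogen that breaks and keeps every such mode. The modes above 2,500 cm-1 move the first reaction's barrier by -4.3 and the second's by +0.2 kcal/mol: the first reaction's part is the lower; all other modes together move the first's by +3.3 and the second's by +0.2 kcal/mol. The zero-point step is the lower where a hydrogen is among the atoms whose bonds form or break, as in 67 of 100 pairs of this kind; here every pair of the kind is counted, whichever step leads, and only the two zero-point steps are compared. Stretches of bonds to hydrogen make up the modes above 2,500 cm-1; the first reaction's saddle point has one such stretch fewer than the two separate molecules, that of the bond to hydrogen that breaks, and that stretch's zero-point energy comes off the barrier; of the gap of 4.5 kcal/mol that the modes above 2,500 cm-1 put between the two zero-point steps, all other modes together close 3.1 kcal/mol again.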